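`[CH2:9]=[O+:7][O-:4].C[C:6]1=[CH:1]CCCC1=O>>C[C@@:6]12C(=O)CCC[C@@H:1]1[O:4][O:7][CH2:9]2`

`[CH2:9]=[O+:7][O-:4].O=C1CCC[CH:1]=[C:6]1F>>O=C1CCC[C@@H:1]2[O:4][O:7][CH2:9][C@:6]12F`

The two reactions shown share their class: either one, taken from left to right as drawn, is a 1,3-dipolar cycloaddition of a carbonyl oxide to an alkene.

Same in both the methyl member and the fluoro member: the left-hand side is two separate molecules, the carbonyl oxide and a cyclic ketone. The ketone is a six-membered ring with one double bond in the ring. In the carbonyl oxide, the chain runs from C9 through O7 to O4, with a formal plus charge on O7 and a formal minus charge on O4. In the ketone, the ring double bond lies between C6 and C1.

The right-hand side is one uncharged molecule with two fused rings: the six-membered ring of the ketone and a new five-membered ring that holds two adjacent oxygens. The atoms of the new ring are C6, C1, O4, O7 and C9. For both members, C9-C6 forms and O4-C1 forms. C9-O7 drops to a single bond, and C6-C1 drops to a single bond.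

The one changed group stands on C6: a methyl group in the methyl member, a fluorine atom in the fluoro member. On the left-hand side, C6 is a carbon of the ring double bond. On the right-hand side, C6 is a ring-fusion carbon that also carries C9. On both sides the group sits directly on an atom whose bonds change.

Reaction energies are ranked with their signs, the more negative being the lower, and not ranked at 1.0 kcal/mol or less apart; one definition serves both members: right-hand side less left-hand side, taken between the separate, relaxed molecules of the two sides; what is compared throughout is the electronic reaction energy at B3LYP-D3(BJ)/def2-SVP; the structures of reactants and products were optimised once, in the gas phase, and both media use them.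

For the reaction energy in the gas phase the calculation returns -61.8 kcal/mol for the methyl member and -62.5 kcal/mol for the fluoro member; with a difference of 0.7 kcal/mol no lower member is named.

The methyl member has a reaction energy of -57.2 kcal/mol in a conductor-like polarizable continuum model of acetonitrile, the fluoro member one of -55.8 kcal/mol: a difference of 1.4 kcal/mol, and the methyl member lies lower.

Run the fluoro member's reaction forwards and the methyl member's backwards, on paper: the energy of that exchange is the fluoro member's reaction energy less the methyl member's.

Putting the conductor-like model of acetonitrile in place of the gas phase shifts the methyl member's reaction energy by +4.6 kcal/mol and the fluoro member's by +6.7 kcal/mol; the difference was -0.7 kcal/mol and becomes +1.4 kcal/mol: a change of 2.1 kcal/mol.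

For 196 counted pairs from 175 reactions of the class, the median shift of a reaction energy is 4.6 kcal/mol in size, the median change of a difference 0.6 kcal/mol; eight in ten differences change by 1.1 kcal/mol or less; for the 136 pairs that can be ranked in the gas phase, the ranking in the conductor-like model of acetonitrile is the same in 127, reversed in none and too close to call in 9; this pair is one of the pairs counted for the class.

For one more pair from the class, the difference in the conductor-like model of acetonitrile can be put equal to the one in the gas phase, a rule that is off by 1.1 kcal/mol or less eight times out of ten; of the 136 ranked pairs the ranking survives in 127; single reaction energies are shifted at least twice as much, 4.6 kcal/mol against 0.6 kcal/mol in the median; agreement between the two settings is counted; the accuracy of the continuum model is a separate matter.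

For this pair the rule is off by 2.1 kcal/mol, a miss outside the 1.1 kcal/mol that covers eight pairs in ten; the call is too close in the gas phase; in the conductor-like model of acetonitrile the lower reaction energy belongs to the methyl member.

How often such an estimate holds was counted on some computed cases of the class; for further cases it may hold less often.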